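In `CC[N+:4]([CH-:6][CH:1]=[CH2:7])=[CH2:2]>>CC[N:4]1[CH:6]=[CH:1][CH2:7][CH2:2]1` one bond has to be made, C2-C7, and no bond has to be broken outright. The step drawn here, read from left to right, is a 1,5-electrocyclisation of a C-vinyl azomethine ylide.

On the left side, N4 carries an ethyl group and a formal positive charge, and it is double-bonded to the methylene carbon C2. Its other neighbour, C6, carries the formal negative charge and is joined to C1, and C1 is double-bonded to the methylene end C7. So the two carbons that have to meet are the two ends of the chain, and each carries two hydrogens and no other group. The product carries a five-membered ring. Going round it from nitrogen, the atoms are N4, C6, C1, C7 and C2. The double bonds move as well: C1-C7 drops to a single bond, N4-C2 drops to a single bond, and C6-C1 rises to a double bond. The ethyl group stays on N4, and the formal charges are gone on the right side.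

That leaves several things open. How far apart are C2 and C7 at the top of the climb? How much of the bond-making is done there, and where do the other bonds stand? Does either end carbon give up electron density on the way? Is there any stopping point on the way to the ring? How high is the climb, and where does the step end?

Start with the distance. The optimised transition state has C2-C7 at 2.45 Å at the transition state, set against C2-C7 at 1.55 Å at the product end of the path.

For how far the bonds have moved, a word on the yardstick: bond orders are Wiberg bond orders in the IAO basis and charges are IAO charges, at B3LYP-D3(BJ)/def2-SVP. Between the two end carbons the calculation finds C2-C7 with a bond order of 0.45 at the transition state. The other three bonds in play show C6-C1 with a bond order of 1.51, N4-C2 with a bond order of 1.29 and C1-C7 with a bond order of 1.44. C2-C7 has made 33% of its change in bond order. This is an early transition state.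

Now the electron density on the end carbons. The methylene end on nitrogen shows a charge of -0.33 e on C2 at the reactant end of the path and a charge of -0.27 e on C2 at the transition state. The vinyl end shows a charge of -0.36 e on C7 at the reactant end of the path and a charge of -0.34 e on C7 at the transition state.

As for a stopping point, the path has a single stage.

That leaves the energy. What follows is electronic energy at ωB97M-V/def2-TZVP on geometries from B3LYP-D3(BJ)/def2-SVP in the gas phase wherever nothing else is named, with each barrier counted from the reactant at its lowest located minimum. The ring closure costs a 10.3 kcal/mol barrier in electronic energy above the reactant at its lowest located minimum at ωB97M-V/def2-TZVP//B3LYP-D3(BJ)/def2-SVP in the gas phase. The step ends with a reaction energy of -43.1 kcal/mol in electronic energy between the separate, relaxed molecules of the two sides at ωB97M-V/def2-TZVP//B3LYP-D3(BJ)/def2-SVP in the gas phase.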